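The groups on the reacting atoms can be read straight from the drawing, `FC(F)(F)[C:3](=[NH:7])[O:5][CH2:1]/[CH:8]=[CH:2]\c1ccc(Br)cc1>>FC(F)(F)[C:3]([NH:7][C@@H:2](c1ccc(Br)cc1)[CH:8]=[CH2:1])=[O:5]`: C3 bears a trifluoromethyl group, C2 bears a para-bromophenyl group, and N7 carries one hydrogen. The step drawn here, read from left to right, is a [3,3]-sigmatropic rearrangement of an allylic imidate to an amide (the Overman type). On the left stands the imidate, `[NH:7]=[C:3]([O:5][CH2:1]/[CH:8]=[CH:2]\c1ccc(Br)cc1)C(F)(F)F`. Its C3 is double-bonded to N7 and single-bonded to O5, and O5 links through the methylene carbon C1 to an alkene made of C8 and C2, each with one hydrogen. The alkene is drawn with C1 and the aryl ring cis across the C8-C2 bond. N7, C3, O5, C1, C8 and C2 make up an open chain of six atoms, and its two ends, N7 and C2, share no bond in this molecule. On the right stands the amide, `[CH2:1]=[CH:8][C@@H:2]([NH:7][C:3](=[O:5])C(F)(F)F)c1ccc(Br)cc1`. Here C3 is a carbonyl carbon, double-bonded to O5 and single-bonded to N7, and N7 links C3 to C2. C2 holds four different partners, namely N7, the aryl ring, C8 and a hydrogen, and it is drawn as a stereocentre of one configuration. C8 and C1 make up a terminal vinyl group, with C1 as a methylene end. The new bond is N7-C2, and the bond that is gone is O5-C1. C3-O5 rises to a double bond, and N7-C3 drops to a single bond. C1-C8 rises to a double bond, and C8-C2 drops to a single bond. Each reaction energy is taken between the reactant and the product, each at its lowest located minimum; both levels are run on one set of geometries, from B3LYP-D3(BJ)/def2-SVP; all energies are electronic energies in the gas phase. The reaction energy of this step is -15.7 kcal/mol at B3LYP-D3(BJ)/def2-SVP, -15.3 kcal/mol at ωB97M-V/def2-TZVP, a shift of +0.4 kcal/mol. In this class, with 279 steps counted, the shift has a median of +2.6 kcal/mol, eight of ten from +0.6 kcal/mol to +4.7 kcal/mol; among those counted, this step lies under that span. With a further step of this class in hand, the reaction energy at ωB97M-V/def2-TZVP is estimated as the one at B3LYP-D3(BJ)/def2-SVP plus 2.6 kcal/mol, allowing 2.1 kcal/mol, that span's farthest reach from its median; such a margin covers the move from one level to the other and says nothing of the error left at the second. For this step the rule yields -15.7 kcal/mol plus 2.6 kcal/mol, that is -13.1 kcal/mol, against -15.3 kcal/mol at ωB97M-V/def2-TZVP, a gap of 2.2 kcal/mol, outside the margin.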